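Two bonds have to form in `COC(=O)[N:6]=[N+:5]=[N-:7].CN(C)C(=O)[CH:4]=[CH2:2]>>COC(=O)[N:6]1[N:5]=[N:7][C@H:4](C(=O)N(C)C)[CH2:2]1`: N6-C2 and N7-C4. Nothing breaks as drawn, yet C2-C4 drops to a single bond and N6-N5 drops to a single bond. N6 carries the ester group, C4 carries the dimethylamide group, and C2 is the methylene end of the double bond. In the product, N6, N5, N7, C4 and C2 stand in a ring of five atoms.

The step drawn here, read from left to right, is a 1,3-dipolar cycloaddition of an azide to an alkene.

Where was the saddle point found? The calculation locates it in the gas phase at B3LYP-D3(BJ)/def2-SVP, and the minima on both sides were optimised at that level too. At the saddle point the reacting atoms form a ring of five atoms, and the carbonyl group on C4 is s-cis, its oxygen on the same side of its bond to C4 as the double bond C2-C4. Two further levels, B3LYP/def2-SVP and ωB97X-D/def2-SVP, enter as single points on those geometries.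

How high is the saddle point at the geometry's own level? Unless something else is named, barriers are counted from the separated molecules and given in electronic energy, in the gas phase, at B3LYP-D3(BJ)/def2-SVP. For this step the calculation finds a 9.5 kcal/mol barrier at B3LYP-D3(BJ)/def2-SVP in the gas phase, in electronic energy, above the separated molecules.

What barrier does the second level give? This step carries a 16.1 kcal/mol barrier at B3LYP/def2-SVP//B3LYP-D3(BJ)/def2-SVP in the gas phase, in electronic energy, above the separated molecules.

And the third level? Here the step comes with a 13.9 kcal/mol barrier at ωB97X-D/def2-SVP//B3LYP-D3(BJ)/def2-SVP in the gas phase, in electronic energy, above the separated molecules.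

What energy separates the ring `COC(=O)N1C[C@@H](C(=O)N(C)C)N=N1` from the two starting molecules? The geometry's own level assigns the step a -31.3 kcal/mol reaction energy at B3LYP-D3(BJ)/def2-SVP in the gas phase, in electronic energy, between the separate, relaxed molecules of the two sides. The second level brings a -25.2 kcal/mol reaction energy at B3LYP/def2-SVP//B3LYP-D3(BJ)/def2-SVP in the gas phase, in electronic energy, between the separate, relaxed molecules of the two sides. The third level brings a -37.5 kcal/mol reaction energy at ωB97X-D/def2-SVP//B3LYP-D3(BJ)/def2-SVP in the gas phase, in electronic energy, between the separate, relaxed molecules of the two sides.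

What separates each barrier from the one at the geometry's own level? The second level differs from it by the dispersion term. At B3LYP-D3(BJ)/def2-SVP, in electronic energy, the D3(BJ) dispersion term lowers the barrier, counted from the separated molecules, by 6.6 kcal/mol. Then comes the third level: with B3LYP-D3(BJ)/def2-SVP as the reference, ωB97X-D/def2-SVP//B3LYP-D3(BJ)/def2-SVP gives a barrier, counted from the separated molecules, that is 4.4 kcal/mol higher, in electronic energy in the gas phase. Outside that comparison, ωB97M-V/def2-TZVP, which benchmarks usually find more accurate, gives this step a barrier of 16.5 kcal/mol and a reaction energy of -32.3 kcal/mol on the same geometries.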